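Which bonds have to be made and broken in `C[Si-:5](C)[S@H+:4]CCc1ccccc1>>C[SiH:5](C)[S:4]CCc1ccccc1`, and what does that step come to?

Start with the bonds: Si5-H4 has to form and S4-H4 has to break. The step drawn here, read from left to right, is a shift of a hydrogen from sulfur to silicon in the Lewis adduct of a silylene with a single thiol molecule, the second half of the insertion into the S-H bond, computed in the gas phase.

The reactant, `C[Si-:5](C)[SH+:4]CCc1ccccc1`, is a single molecule that carries two formal charges: a negative charge on Si5 and a positive charge on S4. On this side S4 holds H4 and also bears a chain of two methylene groups that ends in a phenyl ring; it has three bonds and is drawn with a defined configuration. Si5 also has three bonds on this side, two of them to methyl groups, and H4 is not yet attached to it. The product, `C[SiH:5](C)[S:4]CCc1ccccc1`, is again a single molecule, and it has no formal charge on any atom. The former H4 stands on Si5 here, and Si5 has four bonds on the product side. S4 has two bonds once H4 has left it, and the product as drawn carries no configuration at that atom.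

In this class one molecule becomes another; each reaction energy is the difference between the reactant and the product, each at its lowest located minimum: what the product side has, less what the reactant side has; geometries, harmonic frequencies and energies are all computed at B3LYP-D3(BJ)/def2-SVP in the gas phase; the free energies refer to 298.15 K and to ideal gases at 1 atm each; by the entropy term is meant minus the temperature times the step's change of entropy: plus where entropy falls, minus where it rises. This step has an electronic reaction energy of -51.8 kcal/mol; in free energy it stands at -49.6 kcal/mol: a correction of +2.2 kcal/mol. As many molecules come out as went in, so free motion is neither won nor lost to speak of: the entropy term alone comes to +1.7 kcal/mol; zero-point energy and thermal enthalpy account for the other +0.5 kcal/mol of the correction. Across all classes, over 17,607 computed steps in which one molecule becomes another (none larger than 26 non-hydrogen atoms), the corrections centre on a median of +0.1 kcal/mol, with four in five between -1.6 kcal/mol and +3.1 kcal/mol; for any such step of a class not counted here the rule by the count of molecules lets the electronic reaction energy stand as the estimate; margin 3.0 kcal/mol. Taken by itself, this class has 141 counted steps with a median correction of +1.3 kcal/mol, and +0.5 kcal/mol to +2.2 kcal/mol holds four in five; this step lies at the upper end of that range. The class's rule gives a further step's reaction energy in free energy as its electronic reaction energy plus 1.3 kcal/mol, and its margin is 0.9 kcal/mol, and at least four in five of the counted corrections lie that near the median; both margins are on the correction between the two kinds of energy, neither on the level's own error; 0.9 kcal/mol on a median correction of 1.3 kcal/mol: more than half: what the class adds for a further step is the direction of the correction more than a number. Worked on this step, the rule by the count of molecules keeps -51.8 kcal/mol; the calculation has -49.6 kcal/mol; the two lie 2.2 kcal/mol apart, inside the count's margin of 3.0 kcal/mol. The class's rule on this step: -51.8 kcal/mol plus 1.3 kcal/mol gives -50.5 kcal/mol, which lies 0.9 kcal/mol from the computed -49.6 kcal/mol, inside the class's margin of 0.9 kcal/mol; of the two the class's rule lands nearer.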